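In `[CH:6]#[CH:1].C1CC(O[BH:3]OC2CCC2)C1>>C1CC(O[B:3](OC2CCC2)[CH:6]=[CH2:1])C1` the bonds to make are C6-B3 and C1-H3, and the bond to break is B3-H3. As drawn, from left to right, this step is a hydroboration of an alkyne by a free monomeric borane, boron and hydrogen adding to one side over four centres. The alkyne is acetylene itself, `[CH:6]#[CH:1]`: C6 and C1 are joined by a triple bond, and each carries one hydrogen of its own and no other group. The borane is `[BH:3](OC1CCC1)OC1CCC1`. Its boron, B3, holds three atoms: the hydrogen H3 and two oxygens. Each oxygen leads on to a cyclobutyl group, a saturated ring of four carbons, joined through the ring carbon that bears the oxygen. B3 has no fourth bond in the drawing, and the molecule carries no formal charge. The product is `[CH2:1]=[CH:6][B:3](OC1CCC1)OC1CCC1`. What is new in it is a carbon-carbon double bond between C6 and C1, with boron on C6 beside that carbon's own hydrogen, and two hydrogens on C1, one of them the former H3. On geometries from B3LYP-D3(BJ)/def2-SVP throughout: electronic energies in the gas phase, with barriers from the separated molecules. Between B3LYP-D3(BJ)/def2-SVP and B3LYP-D3(BJ)/def2-TZVP this step's barrier moves by +5.6 kcal/mol: from 31.5 kcal/mol to 37.1 kcal/mol. Eight of ten of the 67 steps of its class computed alike show a move between +3.5 kcal/mol and +5.6 kcal/mol, with a median of +4.1 kcal/mol: this step lies at the upper edge of that span. The barrier at B3LYP-D3(BJ)/def2-TZVP of a next step computed alike is estimated by its barrier at B3LYP-D3(BJ)/def2-SVP with the class's median added, give or take 1.5 kcal/mol: the sum lay that near in eight of ten or more of the steps counted. This step's own barriers, 31.5 kcal/mol at B3LYP-D3(BJ)/def2-SVP and 37.1 kcal/mol at B3LYP-D3(BJ)/def2-TZVP, differ by 5.6 kcal/mol; with the median added the sum reads 35.6 kcal/mol and misses by 1.5 kcal/mol: within the allowance. The 67 steps counted include this step.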